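Let us start with what sits where on the board: `C=[CH:5][CH:4](C)[OH:6].O=[C:1]=[NH:9]>>C[CH:4]=[O:6].C=[CH:5][C:1](=O)[NH2:9]`. On the left, C4 carries a methyl group, the hydroxyl oxygen O6 and one hydrogen, and it is joined to C5, the inner carbon of a vinyl group. C5 keeps its double bond to the terminal methylene. The hydroxyl hydrogen H6 sits on O6. In the partner, C1 stands between an oxygen and N9, with a double bond to each.

Now we read across to the right. C4 and O6 leave as `C[CH:4]=[O:6]`, with the methyl group still on C4. The vinyl group reappears on C1 in `C=[CH:5][C:1]([NH2:9])=O`, and the former H6 now sits on N9. So two bonds form, C1-C5 and N9-H6, and two break, C4-C5 and O6-H6. C4-O6 rises to a double bond, and C1-N9 drops to a single bond. At the transition state the reacting atoms form a ring of six atoms: C1, C5, C4, O6, H6 and N9. When we say how far a bond has come, the bond orders are of Wiberg's kind, in the IAO basis and the charges are IAO charges.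

Let us hear what a forecaster would say from the structures alone. The forecaster thought the methyl group on C4 would loosen C4-C5 a little. Still, the forecaster judged that breaking a carbon-carbon single bond alongside a hydrogen shift would be costly. It assumed a barrier of the size it would give such a gas-phase fragmentation. For the two bonds to H6, the forecaster pictured O6-H6 already leaning toward N9 in the complex. It reasoned that N9 would grow more basic as C5 began to bond to C1. That should let the N9-H6 contact develop while O6-H6 stayed only slightly stretched. O6-H6 should give way completely only as C4-C5 broke. So N9-H6 should change first. The transition state should be central, with partial C1-C5 bonding and a stretched C4-C5 bond. The path should pass through its one transition state in a single continuous stage, with no intermediate plateau.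

Now we walk the path from the reactant end to the product end. Energies are given in electronic energy at B3LYP-D3(BJ)/def2-SVP in the gas phase, unless something else is named, and a barrier is counted from the complex of the two partners. We start with the atoms of the ring near the reactant end, looking at the two contacts that will become bonds and the two bonds that will go. In the calculation, at 1% of the stretch of the path in which the bonds change the electronic energy at B3LYP-D3(BJ)/def2-SVP in the gas phase is 15.6 kcal/mol above the complex of the two partners, with C1-C5 at 2.37 Å (bond order 0.07), N9-H6 at 1.74 Å (0.11), C4-C5 at 1.52 Å (0.98), O6-H6 at 0.98 Å (0.77).

Where does the transition state lie? The transition state lies at 55% of the stretch of the path in which the bonds change. The blind forecast that the transition state would be central holds: judged by how far the bond changes have come, the transition state is central.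

How high is the climb to that point? For the height we have a 48.0 kcal/mol barrier in electronic energy above the complex of the two partners at B3LYP-D3(BJ)/def2-SVP in the gas phase. Beside it stands a 55.9 kcal/mol barrier in electronic energy above the complex of the two partners at ωB97M-V/def2-TZVP//B3LYP-D3(BJ)/def2-SVP in the gas phase. On the size of the climb, the blind forecast of 33.0 kcal/mol for the barrier in electronic energy above the complex of the two partners at B3LYP-D3(BJ)/def2-SVP in the gas phase came out 15.0 kcal/mol too low.

Do the bonds change together or one after the other? We begin with the two bonds at C5. Along the path C4-C5 lags behind C1-C5. C1-C5 reaches half of its change at 44% of the stretch of the path in which the bonds change, and C4-C5 reaches half of its change at 61% of that stretch. We turn next to H6, which has two bonds to watch. O6-H6 reaches half of its change at 57% of that stretch, and N9-H6 reaches half of its change at 57% of that stretch. The blind forecast that N9-H6 would change before O6-H6 along the path does not hold: along the path O6-H6 and N9-H6 change together. As for the shape of the whole path, the forecast that the path would run in one stage holds: along the path the bonds change in one stage.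

We take one more look at the same four distances, now past the top of the climb. Beyond the transition state, at 74% of the stretch of the path in which the bonds change the electronic energy at B3LYP-D3(BJ)/def2-SVP in the gas phase is 31.4 kcal/mol above the complex of the two partners, with C1-C5 at 1.58 Å (bond order 0.88), N9-H6 at 1.03 Å (0.76), C4-C5 at 2.00 Å (0.28), O6-H6 at 1.55 Å (0.14). At 74% of that stretch the path is not yet at its end: the energy there lies 38.4 kcal/mol above the minimum at the product end of the path. The calculation gives a -7.0 kcal/mol reaction energy in electronic energy between the minima at the two ends of the path at B3LYP-D3(BJ)/def2-SVP in the gas phase.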